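Trifluoromethyl member: `C[C:7](C)=[C:2]=O.O=[C:6]=[CH:5]C(F)(F)F>>C[C:7]1(C)[C:2](=O)[CH:5](C(F)(F)F)[C:6]1=O`

2-thienyl member: `C[C:7](C)=[C:2]=O.O=[C:6]=[CH:5]c1cccs1>>C[C:7]1(C)[C:2](=O)[CH:5](c2cccs2)[C:6]1=O`

Taken from left to right as drawn, the one reaction is a [2+2] cycloaddition of two ketenes to a cyclobutane-1,3-dione and so is the other.

Same in both: the left-hand side holds the ketene `C[C:7](C)=[C:2]=O`, with two methyl groups on C7 and the oxygen on C2. Its partner on that side is a second ketene, with the oxygen on C6 and, on C5, a hydrogen and the group that varies: `O=[C:6]=[CH:5]C(F)(F)F` in the trifluoromethyl member, `O=[C:6]=[CH:5]c1cccs1` in the 2-thienyl member. The right-hand side of each reaction is one molecule with a four-membered ring: `C[C:7]1(C)[C:2](=O)[CH:5](C(F)(F)F)[C:6]1=O` in the trifluoromethyl member, `C[C:7]1(C)[C:2](=O)[CH:5](c2cccs2)[C:6]1=O` in the 2-thienyl member. Ring atoms in order: C7, C2, C5, C6. New on the right, in both reactions, are two bonds between the former ketenes: C7-C6 and C2-C5. Gone are the two carbon-carbon double bonds of the left-hand side: C7-C2 drops to a single bond, and C5-C6 drops to a single bond. The one changed group is the trifluoromethyl group in one member and the 2-thienyl group in the other. On both sides it sits directly on C5, an atom whose bonds change, with C5 at one end of C2-C5 and of C5-C6. The 2-thienyl group is joined to C5 through the ring carbon next to sulfur.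

The four reaction energies are electronic energies, computed at B3LYP-D3(BJ)/def2-SVP; both reaction energies are defined alike: the difference between the separate, relaxed molecules of the two sides, with the left-hand side subtracted; which member has the lower, that is the more negative, reaction energy is said only for differences above 1.0 kcal/mol; the structures of reactants and products were optimised once, in the gas phase, and both media use them.

In the gas phase, -29.9 kcal/mol is computed as the reaction energy of the trifluoromethyl member, -28.9 kcal/mol as that of the 2-thienyl member; with a difference of 1.0 kcal/mol no lower member is named.

The trifluoromethyl member's reaction energy in a conductor-like polarizable continuum model of toluene amounts to -31.1 kcal/mol, the 2-thienyl member's to -29.8 kcal/mol; the two differ by 1.3 kcal/mol, with the trifluoromethyl member the lower.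

The difference, the 2-thienyl member's reaction energy less the trifluoromethyl member's, is itself a reaction energy: that of a formal exchange, the 2-thienyl member's reaction run forwards and the trifluoromethyl member's run backwards.

On going from the gas phase to the conductor-like model of toluene the reaction energy of the trifluoromethyl member shifts by -1.2 kcal/mol, the one of the 2-thienyl member by -0.9 kcal/mol: the difference goes from +1.0 kcal/mol to +1.3 kcal/mol, a change of 0.3 kcal/mol.

Within the class (31 counted pairs from 32 reactions), one reaction energy shifts by 1.3 kcal/mol and a pair's difference by 0.1 kcal/mol (median sizes); in eight pairs out of ten the difference changes by 0.2 kcal/mol at most; ranking is possible in the gas phase for 25 pairs: in the conductor-like model of toluene the ranking comes out the same in 24, opposite in none, too close to call in 1; this pair was itself counted.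

Given a further pair from this class, the difference in the gas phase serves as the estimate in the conductor-like model of toluene, to within 0.2 kcal/mol eight times out of ten; of the 25 ranked pairs the ranking survives in 24; single reaction energies are shifted at least twice as much, 1.3 kcal/mol against 0.1 kcal/mol in the median; agreement between the two settings is counted; the accuracy of the continuum model is a separate matter.

In this pair the difference changes by 0.3 kcal/mol, outside the rule's 0.2 kcal/mol; the call is too close in the gas phase; in the conductor-like model of toluene the lower reaction energy belongs to the trifluoromethyl member.

How often such an estimate holds was counted on some computed cases of the class; for further cases it may hold less often.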